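`CCO[C@@H:5](C)[C:8](=O)[N:2]=[N+:4]=[N-:3]>>CCO[C@@H:5](C)[N:2]=[C:8]=O.[N:4]#[N:3]`

`COC(=O)[C@H:5](C)[C:8](=O)[N:2]=[N+:4]=[N-:3]>>COC(=O)[C@H:5](C)[N:2]=[C:8]=O.[N:4]#[N:3]`

One class holds both reactions shown: taken from left to right as drawn, either one is a Curtius rearrangement.

The one change between the two structures stands on C5: the ethoxy member carries an ethoxy group there, bound through its oxygen, and the methoxycarbonyl member carries a methoxycarbonyl group, bound through its carbonyl carbon. The left-hand side of each reaction is one molecule, an acyl azide, in which the carbonyl carbon C8 is joined to C5 and to the azide chain of N2, N4 and N3. The right-hand side is two molecules: an isocyanate, in which N2 links C5 to C8, and dinitrogen, made up of N4 and N3. In both members, C5-N2 forms and is the new bond of the right-hand side. C5-C8 breaks, and N2-N4 breaks as well. C8-N2 rises to a double bond. N4-N3, drawn double on the left-hand side, is a triple bond on the right-hand side. The changed group therefore sits directly on an atom whose bonds change. On the left-hand side C5 carries it beside C8; on the right-hand side, beside N2.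

Reaction energies are ranked with their signs, the more negative being the lower, and not ranked at 1.0 kcal/mol or less apart; the same structures, those optimised at B3LYP-D3(BJ)/def2-SVP, are used at both levels; neither the kind of energy nor the medium changes: each number is an electronic reaction energy in the gas phase; one definition serves both members: right-hand side less left-hand side, taken between the separate, relaxed molecules of the two sides.

The ethoxy member's reaction energy at M06-2X/def2-TZVP amounts to -58.4 kcal/mol, the methoxycarbonyl member's to -54.5 kcal/mol: the ethoxy member is lower in reaction energy by 3.9 kcal/mol.

At ωB97M-V/def2-TZVP, -58.9 kcal/mol is computed as the reaction energy of the ethoxy member, -54.7 kcal/mol as that of the methoxycarbonyl member, so that the ethoxy member lies 4.2 kcal/mol lower.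

On paper, the methoxycarbonyl member's reaction forwards and the ethoxy member's backwards add up to an exchange, whose energy is the methoxycarbonyl member's reaction energy less the ethoxy member's.

From M06-2X/def2-TZVP to ωB97M-V/def2-TZVP, -0.5 kcal/mol is the shift of the ethoxy member's reaction energy and -0.2 kcal/mol that of the methoxycarbonyl member's; that takes the difference from +3.9 kcal/mol to +4.2 kcal/mol: a change of 0.3 kcal/mol.

In this class, where 297 pairs of 203 reactions are counted, a reaction energy shifts by 0.2 kcal/mol in the median, a difference by 0.1 kcal/mol (sizes only); eight in ten differences change by 0.3 kcal/mol at most; of 143 pairs with a lower member at M06-2X/def2-TZVP, that member is still the lower at ωB97M-V/def2-TZVP in 138, the other one in none, and the call is too close in 5; this pair is part of that count.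

For one more pair from the class, the difference at ωB97M-V/def2-TZVP can be put equal to the one at M06-2X/def2-TZVP, a rule that is off by 0.3 kcal/mol or less eight times out of ten; of the 143 ranked pairs the ranking survives in 138; one reaction energy alone shifts by 0.2 kcal/mol in the median, at least double the 0.1 kcal/mol of a difference; whether either level is right in itself, these counts do not say.

Held against that rule, this pair's difference changes by 0.3 kcal/mol, within the rule's 0.3 kcal/mol; at M06-2X/def2-TZVP as at ωB97M-V/def2-TZVP, the lower reaction energy belongs to the ethoxy member.

How often such an estimate holds was counted on some computed cases of the class; for further cases it may hold less often.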